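The acetoxymethyl and difluoromethyl aldehydes meet the same diene, `C[C:3]1=[CH:5][CH:6]=[CH:4]C1`, in which C3 carries the methyl group and C4 is the unsubstituted end. Drawn with its labels, the acetoxymethyl reaction is `C[C:3]1=[CH:5][CH:6]=[CH:4]C1.CC(=O)OC[CH:9]=[O:8]>>CC(=O)OC[C@H:9]1[C@@H:4]2C[C@@:3](C)([CH:5]=[CH:6]2)[O:8]1`, and the difluoromethyl reaction is `C[C:3]1=[CH:5][CH:6]=[CH:4]C1.FC(F)[CH:9]=[O:8]>>C[C@:3]12C[C@H:4]([CH:6]=[CH:5]1)[C@H:9](C(F)F)[O:8]2`. In both, C4-C9 and C3-O8 form, and the reacting atoms make a ring of six atoms in an endo transition state. On the way to the product, C9-O8 drops to a single bond, C5-C3 and C4-C6 drop to single bonds, and C6-C5 rises to a double bond. The one change is the group on C9: acetoxymethyl in `CC(=O)OC[CH:9]=[O:8]`, difluoromethyl in `FC(F)[CH:9]=[O:8]`. That group stands directly on a reacting atom, and that atom, C9, carries O8.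

The forecaster reasoned that the two fluorine atoms would withdraw electrons from C9 more strongly than the ester oxygen of the acetoxymethyl group. It reasoned that this pull should make the carbonyl carbon more electrophilic and the forming C4-C9 bond easier to develop. The forecaster expected the compact difluoromethyl group to impose a smaller penalty in the endo geometry. The forecaster concluded that the difluoromethyl member would have the lower barrier, and it guessed a figure for the gap.

Here the level is ωB97M-V/def2-TZVP//B3LYP-D3(BJ)/def2-SVP in the gas phase, energies are told in electronic energy and a barrier is measured from the separated molecules, save where something else is named. The blind forecast that the difluoromethyl member would have the lower barrier holds: the barrier in electronic energy above the separated molecules at ωB97M-V/def2-TZVP//B3LYP-D3(BJ)/def2-SVP in the gas phase for the difluoromethyl member, 9.4 kcal/mol, is lower than that for the acetoxymethyl member, 14.9 kcal/mol. For the difference, the barrier in electronic energy above the separated molecules at ωB97M-V/def2-TZVP//B3LYP-D3(BJ)/def2-SVP in the gas phase of the acetoxymethyl member lies 5.5 kcal/mol above that of the difluoromethyl member. The blind forecast of 2.5 kcal/mol for the gap by which the difluoromethyl member would lie below the other, both barriers taken in electronic energy above the separated molecules at ωB97M-V/def2-TZVP//B3LYP-D3(BJ)/def2-SVP in the gas phase, came out 3.0 kcal/mol too small.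

The charges are IAO charges and the bond orders are of Wiberg's kind, in the IAO basis, at B3LYP-D3(BJ)/def2-SVP. The group stands on C9. The bond to ask about is C4-C9, then C3-O8. C4-C9 is further along than C3-O8 at the transition state of the acetoxymethyl member, and C4-C9 is further along than C3-O8 at the transition state of the difluoromethyl member. The two members are about the same in the mean share of their change in bond order that the two forming bonds have made, the charge on C4, the charge on C3, the charge on C9, the charge on O8 and the synchronicity, all at the transition state. Along the reaction path, the transition state is central in both members.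

The step ends in the bicyclic products `CC(=O)OC[C@@H]1O[C@]2(C)C=C[C@H]1C2` and `C[C@@]12C=C[C@@H](C1)[C@H](C(F)F)O2`. At this end of the path, the reaction energy in electronic energy between the separate, relaxed molecules of the two sides at ωB97M-V/def2-TZVP//B3LYP-D3(BJ)/def2-SVP in the gas phase for the difluoromethyl member, -21.2 kcal/mol, is lower than that for the acetoxymethyl member, -16.3 kcal/mol. Finally, the barrier in electronic energy above the separated molecules at B3LYP-D3(BJ)/def2-SVP in the gas phase for the difluoromethyl member, 5.5 kcal/mol, is lower than that for the acetoxymethyl member, 11.4 kcal/mol.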